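What could the forecaster see? It saw the structures, the bonds that change, the level and the medium. It saw no number of the calculation. I start where it started, with the drawing: `[H]/N=[CH:9]/C.C[N:8](C)[C:6](=O)O>>[H]/N=[C:9](/C)[N:8](C)C.O=[CH:6]O`. Partner A is `[H]/N=[CH:9]/C`, which bears H9 and C9, and partner B is `C[N:8](C)[C:6](=O)O`, which bears C6 and N8. I read the changes off the drawing. C6-H9 forms and N8-C9 forms. C9-H9 breaks and N8-C6 breaks. H9 moves from C9 to C6, and N8 moves from C6 to C9. The reacting atoms C9, H9, C6 and N8 make a ring of four atoms at the transition state.

Now the forecaster's reasoning. The forecaster reasoned that a ring of this kind would suffer from poor orbital overlap. It expected H9 to sit between two carbons at an angle far from the straight line a hydride transfer prefers. The forecaster thought N8 would be reluctant to leave C6, a carbon already held by two oxygens. It argued that H9 would be poorly hydridic, and that the electron flow around the ring would be mismatched. On all of this the forecaster guessed a figure for the barrier above the complex.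

The geometry came next for it. The forecaster reasoned that the exchange would be nearly thermoneutral, so the two carbon-hydrogen distances should be comparable. It expected H9 to stay somewhat closer to C9 than to C6. The forecaster assumed that the bond being broken would hold on longer. It expected near-symmetric bond orders in the ring, and it concluded that the transition state would be central.

I take the hydrogen now. The optimised saddle point has C6-H9 at 1.36 Å at the transition state. The forecast of 1.40 Å for C6-H9 came out 0.04 Å too long, which counts as a hit. On the other side of H9, I set C9-H9 at 1.11 Å at the reactant end of the path beside C9-H9 at 1.46 Å at the transition state. The forecast of 1.35 Å for C9-H9 came out 0.11 Å too short. H9 sits closer to C6 at the transition state, so the guess that it would stay closer to C9 does not hold.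

The nitrogen side comes next. For the breaking bond I set N8-C6 at 1.36 Å at the reactant end of the path beside N8-C6 at 1.55 Å at the transition state. For the forming bond I set N8-C9 at 1.85 Å beside N8-C9 at 1.39 Å at the product end of the path.

Now the ring as a whole. Charges are IAO charges and bond orders are Wiberg bond orders in the IAO basis, at B3LYP-D3(BJ)/def2-SVP. The bond order of C6-H9 at the transition state, 0.46, and that of N8-C9, 0.51, are about the same. The bond order of C9-H9 at the transition state, 0.36, is smaller than that of N8-C6, 0.78. The bond orders in the ring are thus less symmetric than the forecaster expected. C6-H9 stands at 52% of its change in bond order at the transition state, and N8-C9 stands at 44% of its change in bond order. C9-H9 stands at 61% of its change in bond order, and N8-C6 stands at 36% of its change in bond order. On average the four forming and breaking bonds stand at 48% of their change in bond order. The blind forecast that the transition state would be central holds: the saddle point is central. Along the path the bonds change in one stage.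

What does this shape cost? What follows is electronic energy at ωB97M-V/def2-TZVP on geometries from B3LYP-D3(BJ)/def2-SVP in the gas phase wherever nothing else is named, with each barrier counted from the complex of the two partners. The 41.4 kcal/mol of electronic energy to distort partner A, the 33.8 kcal/mol of electronic energy to distort partner B and the electronic interaction energy of -5.0 kcal/mol between them add up to the barrier of 70.2 kcal/mol in electronic energy above the separated molecules at B3LYP-D3(BJ)/def2-SVP in the gas phase.

One question remains, the height of the saddle point. The calculation arrives at a barrier of 82.0 kcal/mol in electronic energy above the complex of the two partners at ωB97M-V/def2-TZVP//B3LYP-D3(BJ)/def2-SVP in the gas phase. The blind forecast of 48.0 kcal/mol for the barrier in electronic energy above the complex of the two partners at ωB97M-V/def2-TZVP//B3LYP-D3(BJ)/def2-SVP in the gas phase came out 34.0 kcal/mol too low.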